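Take the drawn reaction and read off what sits on and next to its reacting atoms: `Clc1ccc(/[CH:9]=[CH:5]/[CH2:4][SiH3:6])cc1>>Clc1ccc([C@@H:9]([SiH3:6])[CH:5]=[CH2:4])cc1`. As drawn, from left to right, this step is a 1,3-silyl shift of an allylsilane.

Start on the left. What does silicon carry? Si6 bears three hydrogens and one carbon, C4. That carbon is a methylene: it holds two hydrogens, Si6 and its neighbour C5. And what comes next along the chain? C5 bears one hydrogen and is joined by a double bond to C9. C9 also bears one hydrogen, and its remaining partner is a benzene ring. You therefore have a chain of three carbons, C4, C5 and C9, with silicon at one end and the ring at the other. Across the double bond, C4 and the ring stand trans as drawn. The ring has six carbons and a chlorine para to the chain, and no bond of the ring or to the chlorine changes in this step.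

Which bonds do change? Four atoms are involved: Si6, C4, C5 and C9. Si6-C9 forms, joining silicon to the other end of the chain. Si6-C4 breaks. C4-C5 rises to a double bond, and C5-C9 drops to a single bond.

What is new on the right? C9 now bears the silyl group, with Si6 still holding its three hydrogens, beside its own hydrogen and the chlorophenyl ring. That gives C9 four different groups, and the product is drawn as one enantiomer. C4 is now a terminal methylene.

Gas phase, electronic energies, barriers from the reactant at its lowest located minimum; the geometries come from B3LYP-D3(BJ)/def2-SVP. +2.0 kcal/mol: by so much this step's barrier moves from M06-2X/def2-TZVP, 45.3 kcal/mol, to ωB97M-V/def2-TZVP, 47.3 kcal/mol. Over 138 steps of the class, computed alike, that change has a median of +1.5 kcal/mol; its middle eight tenths run from +1.1 kcal/mol to +2.0 kcal/mol: this step lies at the upper edge of that span. In eight of ten or more of these steps the class's median, added to the barrier at M06-2X/def2-TZVP, gave the barrier at ωB97M-V/def2-TZVP to within 0.5 kcal/mol: on a next step of the class computed alike allow for that much. For this step too the sum came within the allowance: 46.8 kcal/mol, 0.5 kcal/mol from its barrier at ωB97M-V/def2-TZVP; taken as it is, the barrier at M06-2X/def2-TZVP misses that at ωB97M-V/def2-TZVP by 2.0 kcal/mol; this step is one of the 138 steps counted.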